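Look at the two molecules as drawn, and start with what sits around the reacting atoms. In `N[C:2](N)=[NH:4]` the carbon C2 carries two amino groups and is doubly bonded to the imine nitrogen N4. In `C[C:5](=O)[NH2:7]` the carbonyl carbon C5 carries a methyl group, the carbonyl oxygen and the amino nitrogen N7. Now look at `C[C:5](=O)[NH:4][C:2](N)(N)[NH2:7]`. What has happened? N7 has left the acyl carbon and sits on C2, while N4 has taken its place on C5.

Let us list the bonds. C2-N7 forms. N4-C5 forms. C5-N7 breaks. C2-N4, drawn double in the reactant, drops to a single bond. Which atoms are involved at the saddle point? C2, N4, C5 and N7, and there the reacting atoms form a ring of four atoms. The acetyl group is handed from one nitrogen to the other while the amino group goes from one carbon to the other, all in the same step.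

You will want to know how high the saddle point lies. Here you must fix a convention, and it is this: energies are given in electronic energy at B3LYP-D3(BJ)/def2-SVP in the gas phase, unless something else is named, and a barrier is counted from the separated molecules. The saddle point and the minima on both sides were optimised at that level, and every other level is a single point on those structures.

So the open questions are these. What does the dispersion term do to the number? What happens to the barrier when you take the same structures to the other levels?

Begin with the dispersion term: at B3LYP-D3(BJ)/def2-SVP, in electronic energy, the D3(BJ) dispersion term lowers the barrier, counted from the separated molecules, by 6.0 kcal/mol. Next comes a change of level on the same set of structures: set against B3LYP-D3(BJ)/def2-SVP, M06-2X/def2-TZVP//B3LYP-D3(BJ)/def2-SVP raises the barrier, counted from the separated molecules, by 4.6 kcal/mol, both in electronic energy in the gas phase. And the remaining level? There, set against B3LYP-D3(BJ)/def2-SVP, ωB97M-V/def2-TZVP//B3LYP-D3(BJ)/def2-SVP raises the barrier, counted from the separated molecules, by 3.4 kcal/mol, both in electronic energy in the gas phase.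

Now you can ask for the barriers themselves, in that same order of levels, and the calculation finds that, keeping the structures of the saddle point and of the minima on both sides as B3LYP-D3(BJ)/def2-SVP gave them, the barrier in electronic energy above the separated molecules in the gas phase is 37.5 kcal/mol at B3LYP-D3(BJ)/def2-SVP, 43.5 kcal/mol at B3LYP/def2-SVP, 42.1 kcal/mol at M06-2X/def2-TZVP and 40.8 kcal/mol at ωB97M-V/def2-TZVP.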